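Which bonds must be made and which must change in the step `C1C[N+:4]([O-:5])=[CH:6]C1.C[CH:3]=[O:9]>>C[C@@H:3]1[O:5][N:4]2CCC[C@H:6]2[O:9]1`, and what stands at the reacting atoms?

As drawn, from left to right, this step is a 1,3-dipolar cycloaddition of a nitrone to a carbonyl group.

Two bonds form, C6-O9 and O5-C3. No bond breaks outright as drawn: C6-N4 drops to a single bond, and O9-C3 drops to a single bond. On the reactant side stands a cyclic nitrone, a five-membered ring of N4, C6 and three methylene carbons. N4 carries a formal positive charge, O5 carries a formal negative charge, and C6 bears one hydrogen. Its partner is acetaldehyde, with O9 as the carbonyl oxygen and C3 as the carbonyl carbon, which bears the methyl group and one hydrogen. On the product side stands one neutral bicyclic molecule. Its new five-membered ring consists of C3, O5, N4, C6 and O9, and it shares the C6-N4 bond with the nitrogen ring of the reactant. The formal charges on N4 and O5 are gone. C3 and C6 are both stereocentres in the product as drawn.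

The geometries, the harmonic frequencies and the energies all come from one level, B3LYP-D3(BJ)/def2-SVP in the gas phase; the class is one in which two molecules become one; the two reaction energies told here are taken between the separate, relaxed molecules of the two sides, as the product side's energy less the reactant side's; free energies are for ideal gases at 298.15 K, each species at 1 atm. The electronic reaction energy of this step, -19.3 kcal/mol, becomes -1.6 kcal/mol in free energy: the correction amounts to +17.7 kcal/mol. The entropy term alone comes to +14.6 kcal/mol: the product is one molecule where two moved and turned freely, and that motion is now vibration; the rest of the correction, +3.1 kcal/mol, is zero-point energy and thermal enthalpy. Over all 22,021 computed steps in which two molecules become one, whatever their class, none larger than 28 non-hydrogen atoms, the middle one of the corrections is +18.1 kcal/mol; four in five stay between +16.1 kcal/mol and +19.7 kcal/mol; so a step of no known class is estimated by its electronic reaction energy plus 18.1 kcal/mol, with 2.0 kcal/mol as the margin. The margin is too narrow for some kinds of joining, though, whose correction is only about 15 kcal/mol. The 36 steps counted for this class have their median correction at +18.1 kcal/mol, and four in five of the corrections lie between +17.3 kcal/mol and +18.7 kcal/mol; the step told here stands inside that range. To estimate the reaction energy in free energy of a further step of this class, add 18.1 kcal/mol to its electronic reaction energy and allow 0.8 kcal/mol (how far that range reaches from its median); what the margin covers is the correction's spread, not the error of a reaction energy. On this step the coarser rule gives -1.2 kcal/mol against -1.6 kcal/mol computed: 0.4 kcal/mol apart, inside the coarser rule's margin of 2.0 kcal/mol. By the class's rule the estimate is -19.3 kcal/mol plus 18.1 kcal/mol, or -1.2 kcal/mol: a gap of 0.4 kcal/mol to the computed -1.6 kcal/mol, inside that rule's margin of 0.8 kcal/mol; here the two rules come equally near.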